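The bonds to be made and broken, named by their atom labels, can be read from the drawn reaction `[CH:1]#[N+:9][CH2-:5].CN(C)C(=O)[C:2](C)=[CH2:6]>>CN(C)C(=O)[C@@:2]1(C)[CH2:5][N:9]=[CH:1][CH2:6]1`. The step drawn here, read from left to right, is a 1,3-dipolar cycloaddition of a nitrile ylide to an alkene. Two bonds form, C1-C6 and C5-C2, and no bond is drawn as breaking. The nitrile ylide `[CH:1]#[N+:9][CH2-:5]` is a chain of three atoms: C1 carries one hydrogen and a triple bond to N9, N9 carries the formal positive charge, and C5 is a methylene end with the formal negative charge. The alkene `[CH2:6]=[C:2](C)C(=O)N(C)C` has a methylene end at C6, and C2 bears a methyl group and the dimethylamide group, joined through its carbonyl carbon. C6-C2 drops to a single bond, and the triple bond between C1 and N9 becomes a double bond. New in the product `CN(C)C(=O)[C@:2]1(C)[CH2:6][CH:1]=[N:9][CH2:5]1` is a five-membered ring with one nitrogen atom and no formal charge. Within it, C1 bears a hydrogen and links C6 to N9, C5 links N9 to C2, and C2 has four carbon neighbours and is a stereocentre. Geometries from B3LYP-D3(BJ)/def2-SVP; on them electronic energies in the gas phase, barriers from the separated molecules. From B3LYP/def2-SVP to B3LYP-D3(BJ)/def2-SVP this step's barrier goes from 11.9 kcal/mol to 3.6 kcal/mol: by -8.3 kcal/mol. The moves of 250 steps computed alike in its class have the median -7.2 kcal/mol; between -8.7 kcal/mol and -6.1 kcal/mol fall eight of ten moves: this step lies inside that span. For a next step of this class computed alike, add the class's median to its barrier at B3LYP/def2-SVP and allow 1.5 kcal/mol either way for the barrier at B3LYP-D3(BJ)/def2-SVP: in the class itself that held for eight of ten or more of the steps. Left as they are, this step's two barriers are 8.3 kcal/mol apart; the sum comes to 4.7 kcal/mol with the median, 1.1 kcal/mol away: within the allowance. This step is itself among the 250 steps counted.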